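`CCOC(=O)/[C:6](=[C:8](\C)[CH-:4][N+:5](C)=[CH2:2])[CH3:7]`

Two bonds are your business in this step, H7-C7 and H7-C2; find them in the drawing: `CCOC(=O)/[C:6](=[C:8](\C)[CH-:4][N+:5](C)=[CH2:2])[CH3:7]>>CCOC(=O)[C:6](/[C:8](C)=[CH:4]\[N:5](C)[CH3:2])=[CH2:7]`. On the left, H7 sits on C7, a methyl carbon attached to C6. On the right, the former H7 sits on C2, now a methyl carbon attached to N5. H7-C7 breaks and H7-C2 forms. As drawn, from left to right, this step is a [1,6] shift of hydrogen from a methyl group, cis to the dipole on the far carbon of the vinyl group, to the methylene end of a vinyl azomethine ylide, giving an N-methyl-1-aminodiene.

What else changes in the drawing? C7-C6 rises to a double bond, C8-C4 rises to a double bond, C6-C8 drops to a single bond and N5-C2 drops to a single bond. And what sits around those atoms? C6 carries the ester group, C8 carries a methyl group, and N5 carries a methyl group besides C2. On the left, C4 bears the formal negative charge and N5 the formal positive one; on the right, neither charge is drawn. That leaves you with questions. How far from C2 and C7 does H7 stand at the saddle point? What charge does H7 carry in transit? How high is the climb, and where does the step end?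

Take the geometry. The optimised structure has 1.47 Å for H7-C2 and 1.29 Å for H7-C7 at the transition state. The path runs from H7-C7 at 1.12 Å at the reactant end of the path to H7-C2 at 1.11 Å at the product end of the path.

A word on terms: the charges are IAO charges and the bond orders are of Wiberg's kind, in the IAO basis, at B3LYP-D3(BJ)/def2-SVP. How far has each bond come? On that scale, H7-C2 stands at 37% of its change in bond order at the transition state, and H7-C7 stands at 39% of its change in bond order. H7-C7 and H7-C2 are about equally far along at the transition state. Where does that place the saddle point between reactant and product? This is an early transition state, and the path runs in one stage. What of the bonds drawn as becoming double? The saddle point has C7-C6 with a bond order of 1.27 at the transition state and C8-C4 with a bond order of 1.47. And those drawn as becoming single? There you read C6-C8 with a bond order of 1.32 and N5-C2 with a bond order of 1.25.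

Now the charge on the travelling atom. You have H7 with a charge of 0.12 e at the reactant end of the path and H7 with a charge of 0.13 e at the transition state. And the carbon it departs from? The calculation has C7 with a charge of -0.38 e at the reactant end of the path and C7 with a charge of -0.35 e at the transition state.

Time for the energies. Unless the sentence names something else, read every energy as electronic energy at B3LYP-D3(BJ)/def2-TZVP on geometries from B3LYP-D3(BJ)/def2-SVP in the gas phase and every barrier as measured from the minimum at the reactant end of the path. How high is the climb? The calculation puts it at a 6.1 kcal/mol barrier in electronic energy above the minimum at the reactant end of the path at B3LYP-D3(BJ)/def2-TZVP//B3LYP-D3(BJ)/def2-SVP in the gas phase. And where does the step end? You arrive at a reaction energy that comes to -16.8 kcal/mol in electronic energy between the minima at the two ends of the path at B3LYP-D3(BJ)/def2-TZVP//B3LYP-D3(BJ)/def2-SVP in the gas phase.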